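Which bonds change between the named atoms in `C/C=C/[S:1]C.C[C:2](=[O:3])[O:6][OH:7]>>C/C=C/[S@:1](C)=[O:7].C[C:2]([OH:3])=[O:6]`, and what barrier does the calculation give for this step? As drawn, from left to right, this step is an oxidation of a sulfide or thiophene at sulfur by a peracid.

S1 in `C/C=C/[S:1]C` carries two carbon groups: a methyl group and a propenyl group, whose double bond begins at the carbon joined to S1 and is drawn trans. S1 bears no oxygen. In `C[C:2](=[O:3])[O:6][OH:7]`, C2 carries a methyl group, a double bond to O3 and a single bond to O6. O6 is joined by a single bond to O7, and O7 bears H7. O3 is the carbonyl oxygen, and O7 is the outer oxygen of the peroxide link. Neither molecule carries a formal charge, and neither has a ring.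

Two bonds form: S1-O7 joins the sulfur to the outer peroxide oxygen, and H7-O3 puts the hydrogen on the carbonyl oxygen. Two bonds break: O7-O6, the oxygen-oxygen single bond, and O7-H7. O6-C2 rises to a double bond, and C2-O3 drops to a single bond. The methyl groups and the propenyl group take no part in these changes.

New in `C/C=C/[S@:1](C)=[O:7]` is the sulfur-oxygen double bond: S1 now bears O7, the methyl group and the propenyl group, and is drawn as a stereocentre. New in `C[C:2](=[O:6])[OH:3]` is the hydroxyl group on C2, made up of O3 and H7, beside the double bond to O6.

Barriers from the separated molecules, in electronic energy, in the gas phase, on geometries optimised at B3LYP-D3(BJ)/def2-SVP. Between M06-2X/def2-TZVP and ωB97M-V/def2-TZVP this step's barrier moves by -3.0 kcal/mol: from 20.2 kcal/mol to 17.2 kcal/mol. Of its class 56 steps are computed alike: for them that move has a median of -3.1 kcal/mol, and eight of ten lie between -3.6 kcal/mol and -2.9 kcal/mol: this step lies inside that span. In eight of ten or more of these steps the class's median, added to the barrier at M06-2X/def2-TZVP, gave the barrier at ωB97M-V/def2-TZVP to within 0.5 kcal/mol: on a next step of the class computed alike allow for that much. Tried on this step: 17.1 kcal/mol expected, 17.2 kcal/mol found at ωB97M-V/def2-TZVP: off by 0.1 kcal/mol, inside the allowance.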